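The cyanomethyl member: `[CH:1]#[N+:3][CH2-:4].N#CC[CH:8]=[CH2:6]>>N#CC[C@H:8]1[CH:1]=[N:3][CH2:4][CH2:6]1`. The methoxycarbonyloxy member: `[CH:1]#[N+:3][CH2-:4].COC(=O)O[CH:8]=[CH2:6]>>COC(=O)O[C@@H:8]1[CH:1]=[N:3][CH2:4][CH2:6]1`. Taken from left to right as drawn, each of the two reactions is a 1,3-dipolar cycloaddition of a nitrile ylide to an alkene.

The single change between the two structures lies in the alkene: the group on C8 is a cyanomethyl group in the cyanomethyl member and a methoxycarbonyloxy group in the methoxycarbonyloxy member. The left-hand side of each reaction holds two molecules: a nitrile ylide, the chain C1, N3, C4, with a triple bond at C1, a positive formal charge on N3 and a negative one on C4; and an alkene with a double bond between C8 and its methylene end C6. The right-hand side holds one molecule, a five-membered ring of C1, N3, C4, C6 and C8. It has two bonds that the left-hand side lacks: C1-C8 and C4-C6. No bond is gone outright: C8-C6 drops to a single bond, the triple bond of the ylide appears as a double bond, and the formal charges are gone. On both sides the changed group sits directly on C8, an atom whose bonds change, attached through a methylene carbon in the cyanomethyl member and through an oxygen atom in the methoxycarbonyloxy member.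

The four reaction energies are electronic energies, computed at B3LYP-D3(BJ)/def2-SVP; a difference of 1.0 kcal/mol or less is too close to call; above that, the lower reaction energy is the more negative or less positive one; in the solvent model no structure is relaxed again: reactants and products stand as optimised in the gas phase; for both members the reaction energy is taken between the separate, relaxed molecules of the two sides, right-hand side less left-hand side. The reaction energies in the gas phase are -70.5 kcal/mol (the cyanomethyl member) and -69.4 kcal/mol (the methoxycarbonyloxy member), so that the cyanomethyl member lies 1.1 kcal/mol lower. In a conductor-like polarizable continuum model of toluene the cyanomethyl member shows a reaction energy of -70.5 kcal/mol, the methoxycarbonyloxy member one of -69.1 kcal/mol; the difference comes to 1.4 kcal/mol, and the lower value belongs to the cyanomethyl member. The methoxycarbonyloxy member's reaction energy less the cyanomethyl member's equals the energy of an exchange on paper, in which the methoxycarbonyloxy member's reaction runs forwards and the cyanomethyl member's backwards. Between the gas phase and the conductor-like model of toluene the shifts in reaction energy are 0.0 kcal/mol for the cyanomethyl member, +0.3 kcal/mol for the methoxycarbonyloxy member; the difference reads +1.1 kcal/mol in the gas phase and +1.4 kcal/mol in the conductor-like model of toluene and so changes by 0.3 kcal/mol. From 315 reactions of this class 328 pairs were formed and counted: the median sizes are 0.3 kcal/mol for the shift of a reaction energy and 0.2 kcal/mol for the change of a difference; in eight pairs out of ten the change stays at 0.3 kcal/mol or less; a lower member can be named in the gas phase in 225 pairs: in the conductor-like model of toluene the same member is lower in 220, the other in none, and the call is too close in 5; the pairs counted for the class include this pair. On a further pair from this class, no correction is applied: the difference in the gas phase is taken over in the conductor-like model of toluene, and eight times out of ten that misses by 0.3 kcal/mol or less; the lower member stays the lower in 220 of 225 pairs that can be ranked; one reaction energy alone shifts by 0.3 kcal/mol in the median, more than the 0.2 kcal/mol of a difference but short of double; what is measured is the change of medium, not the error of the continuum model. In this pair the difference changes by 0.3 kcal/mol, within the rule's 0.3 kcal/mol; and the cyanomethyl member keeps the lower reaction energy from the gas phase to the conductor-like model of toluene.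

How often such an estimate holds was counted on some computed cases of the class; for further cases it may hold less often.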